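Problem as set: take the step `C=[C:6]([O:7]C)/[C:3](O)=[CH:5]\N>>C=[C:6]=[C:3](O)[C@H:5](N)[O:7]C`, in which a methoxy group changes carbon within one molecule. How high is the barrier, and what is the reaction energy? The convention for the answer: unless something else is named, an energy here is an electronic energy at B3LYP-D3/TZVP in the gas phase, and a barrier is counted from the reactant as the data set optimised it on its own. The energies are the RGD1 data set's own, at B3LYP-D3/TZVP; the set assigned the saddle point to this reaction with a trained classifier and reports no path followed from it at a DFT level; bond orders and charges are ours, at B3LYP-D3(BJ)/def2-SVP on the data set's geometries.

Solution, beginning with what the drawings show. The reactant `C=[C:6]([O:7]C)/[C:3](O)=[CH:5]\N` has a three-carbon unit C6, C3, C5. C6 carries the methoxy oxygen O7 and a terminal methylene group, C3 carries a hydroxy group, and C5 carries an amino group and a hydrogen. In the product `C=[C:6]=[C:3](O)[C@H:5](N)[O:7]C` the oxygen O7 sits on C5. So C5-O7 forms and C6-O7 breaks. C3-C5 drops to a single bond, and C3-C6 rises to a double bond, which gives C6 two cumulated double bonds. No hydrogen changes place. The reacting atoms C5, C3, C6 and O7 make a ring of four atoms at the transition state.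

What kind of transition state is that? The forecaster reasoned that a shift of one atom over a three-carbon unit is disfavoured by orbital symmetry. It reasoned that the saddle point would therefore be a stretched and strongly polarised four-centre arrangement, and that O7 would keep long contacts to both carbons. The forecaster thought that positive charge spread over the three carbons would be stabilised by the lone pairs of the amino nitrogen and the hydroxy oxygen, but it was probably mistaken about the hydroxy group, which sits on the middle carbon, C3, where its lone pair cannot delocalise that charge. From that assumed donation it expected the forming contact to be pulled in somewhat. For the energy, the forecaster argued that the gas phase would offer nothing to stabilise charge separation and that bending C6 into the allene would cost extra. It still expected the barrier to stay below that of an unstabilised alkyl shift.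

Now the geometry. The saddle point shows C5-O7 at 2.13 Å and C6-O7 at 1.92 Å at the transition state. On the forming contact, the forecast of 2.05 Å for C5-O7 came out 0.08 Å too short, which counts as a hit. On the breaking contact, the forecast of 1.95 Å for C6-O7 came out 0.03 Å too long, which counts as a hit.

How far has each bond come? A note on terms for my later self: by bond order is meant the Wiberg bond order in the IAO basis, by charge the IAO charge, at B3LYP-D3(BJ)/def2-SVP on the data set's geometries. The two contacts to oxygen appear as C5-O7 with a bond order of 0.32 at the transition state and C6-O7 with a bond order of 0.40. In shares of the change, C5-O7 stands at 33% of its change in bond order, and C6-O7 stands at 62% of its change in bond order. Comparing the two, at the transition state, C6-O7 is further along than C5-O7. The carbon frame shows C3-C5 with a bond order of 1.12 at the transition state and C3-C6 with a bond order of 1.58. On the average, the two forming and breaking bonds have made 48% of their change in bond order on average, and this is a central transition state.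

How polarised is the four-membered ring? The calculation gives a charge of -0.50 e on O7 at the transition state, next to a charge of 0.13 e on C5 and a charge of 0.09 e on C6.

How high is the climb? The calculation gives a barrier of 69.9 kcal/mol in electronic energy at B3LYP-D3/TZVP in the gas phase (above the reactant as the data set optimised it on its own). On this number, the blind forecast of 45.0 kcal/mol for the barrier in electronic energy at B3LYP-D3/TZVP in the gas phase (above the reactant as the data set optimised it on its own) came out 24.9 kcal/mol too low. For the balance of the two sides the calculation gives a reaction energy of 19.9 kcal/mol in electronic energy at B3LYP-D3/TZVP in the gas phase (between the molecules of the two sides, each as the data set optimised it on its own). The back reaction, allene to diene, has a reverse barrier of 50.0 kcal/mol in electronic energy at B3LYP-D3/TZVP in the gas phase (above the product as the data set optimised it on its own).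

In short: a barrier of 69.9 kcal/mol in electronic energy at B3LYP-D3/TZVP in the gas phase (above the reactant as the data set optimised it on its own); a reaction energy of 19.9 kcal/mol in electronic energy at B3LYP-D3/TZVP in the gas phase (between the molecules of the two sides, each as the data set optimised it on its own).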